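`CC(=O)/[CH:2]=[N+:9](/C)[O-:6].CO[C:8]#[CH:3]>>CO[C:8]1=[CH:3][C@@H:2](C(C)=O)[N:9](C)[O:6]1`

`CC(=O)/[CH:2]=[N+:9](/C)[O-:6].C1CC1[C:8]#[CH:3]>>CC(=O)[C@@H:2]1[N:9](C)[O:6][C:8](C2CC2)=[CH:3]1`

One class holds both reactions shown: taken from left to right as drawn, either one is a 1,3-dipolar cycloaddition of a nitrone to an alkyne.

Same in both: the left-hand side holds the nitrone `CC(=O)/[CH:2]=[N+:9](/C)[O-:6]` and a terminal alkyne, and the right-hand side holds one ring molecule. The nitrone carries an acetyl group on C2 and a methyl group on N9, with a positive formal charge on N9 and a negative one on O6. The alkyne of the methoxy member is `CO[C:8]#[CH:3]`, that of the cyclopropyl member `C1CC1[C:8]#[CH:3]`; in each, C3 bears a hydrogen and C8 bears the group. On the right-hand side stand `CO[C:8]1=[CH:3][C@@H:2](C(C)=O)[N:9](C)[O:6]1` for the methoxy member and `CC(=O)[C@@H:2]1[N:9](C)[O:6][C:8](C2CC2)=[CH:3]1` for the cyclopropyl member, each with a ring of five atoms: C2, C3, C8, O6 and N9. Both formal charges are gone there. Two bonds form: C2-C3 and O6-C8. No bond between two atoms is gone altogether. C2-N9 drops to a single bond. C3-C8, a triple bond on the left, is a double bond on the right. The one group changed is the substituent on C8: a methoxy group joined through its oxygen in the methoxy member, a cyclopropyl group joined through a ring carbon in the cyclopropyl member. On both sides it sits directly on C8, an atom whose bonds change.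

Two reaction energies within 1.0 kcal/mol of each other are too close to call; otherwise the more negative one is named as the lower; the reaction energies compared are electronic ones, from the single level B3LYP-D3(BJ)/def2-SVP; either member's reaction energy is a difference between the separate, relaxed molecules of the two sides: right-hand side less left-hand side; reactants and products keep their gas-phase structures, and the solvent model is applied to these in a single-point calculation. The methoxy member has a reaction energy of -57.2 kcal/mol in the gas phase, the cyclopropyl member one of -47.7 kcal/mol; the difference comes to 9.5 kcal/mol, and the lower value belongs to the methoxy member. In a conductor-like polarizable continuum model of acetonitrile the reaction energy of the methoxy member is -52.6 kcal/mol and that of the cyclopropyl member -42.9 kcal/mol; the methoxy member's reaction energy is the lower of the two, by 9.7 kcal/mol. On paper, the cyclopropyl member's reaction forwards and the methoxy member's backwards add up to an exchange, whose energy is the cyclopropyl member's reaction energy less the methoxy member's. The shifts from the gas phase to the conductor-like model of acetonitrile are +4.6 kcal/mol (the methoxy member) and +4.8 kcal/mol (the cyclopropyl member); the difference reads +9.5 kcal/mol in the gas phase and +9.7 kcal/mol in the conductor-like model of acetonitrile and so changes by 0.2 kcal/mol. The count for this class covers 482 pairs built from 461 reactions: one reaction energy shifts by 5.3 kcal/mol and a pair's difference by 0.4 kcal/mol (median sizes); in eight pairs out of ten the difference changes by 0.9 kcal/mol at most; a lower member can be named in the gas phase in 315 pairs: in the conductor-like model of acetonitrile the same member is lower in 285, the other in none, and the call is too close in 30; the pairs counted for the class include this pair. In the case of one more pair from this class, the difference in the conductor-like model of acetonitrile can be put equal to the one in the gas phase, a rule that is off by 0.9 kcal/mol or less eight times out of ten; the lower member stays the lower in 285 of 315 pairs that can be ranked; a difference changes by 0.4 kcal/mol in the median, a reaction energy on its own shifts by 5.3 kcal/mol: at least twice as much; the 0.9 kcal/mol reflects how the differences scatter, not how accurate the continuum model is. Held against that rule, this pair's difference changes by 0.2 kcal/mol, within the rule's 0.9 kcal/mol; and the methoxy member keeps the lower reaction energy from the gas phase to the conductor-like model of acetonitrile.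

How often such an estimate holds was counted on some computed cases of the class; for further cases it may hold less often.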